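`C[N+:9]([B-:7](F)(F)[CH2:1][CH:5]=[CH2:4])=[CH2:8]`

What happens to the barrier of this boron-to-carbon transfer when the group on N9 is changed, and what changes along with it?

The one position that varies is the group on N9, and eight groups are tried there: tert-butyl, cyanomethyl, 1,3-dioxolan-2-yl, isopropyl, dimethoxymethyl, methyl, cyclobutyl and difluoromethyl. Let us begin with the plainest of them, the methyl member, as drawn: `C[N+:9]([B-:7](F)(F)[CH2:1][CH:5]=[CH2:4])=[CH2:8]>>C[N:9]([B:7](F)F)[CH2:8][CH2:4][CH:5]=[CH2:1]`.

Read the left side atom by atom. N9 carries a formal plus charge and is double-bonded to the methylene carbon C8. N9 is also bonded to B7, which carries a formal minus charge and two fluorines. B7 holds a chain of three carbons through C1, and that chain ends in the double bond between C5 and C4. On the right side, both formal charges are gone. In every member, C4-C8 forms and C1-B7 breaks. In the same step, C5-C1 rises to a double bond, while C4-C5 drops to a single bond, and N9-C8 drops to a single bond as well. The reacting atoms form a ring of six atoms at the transition state: C4, C5, C1, B7, N9 and C8. Every member shares this ring, and the labels mean the same atoms throughout.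

Now, where does the variation sit? N9 lies between B7, the atom that gives up a bond, and C8, the atom that takes up a new one. The varied group hangs on N9 and stands outside the ring of six atoms. The atom of the group bonded to N9 is carbon in all eight, so the members can be sorted by what that carbon bears. In the methyl member it bears three hydrogens. In the cyanomethyl member it bears two hydrogens and the cyano group. In the isopropyl and cyclobutyl members it bears two further carbons and one hydrogen, and in the cyclobutyl member those carbons belong to a four-membered ring. In the tert-butyl member, `C=CC[B-](F)(F)[N+](=C)C(C)(C)C`, it bears three further carbons. In the dimethoxymethyl and 1,3-dioxolan-2-yl members it bears two oxygens and one hydrogen, with the oxygens tied into a five-membered ring in the second of these. In the difluoromethyl member, `C=CC[B-](F)(F)[N+](=C)C(F)F`, it bears two fluorines and one hydrogen.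

The reacting atoms are thus the same eight times over, and only the neighbour of N9 differs. Start with the whole step, from reactant to product, and come to the climb afterwards. Unless something else is named, barriers are counted from the reactant at its lowest located minimum and given in electronic energy, in the gas phase, at ωB97M-V/def2-TZVP//B3LYP-D3(BJ)/def2-SVP. The members are compared by their boat transition states, and the chair ones are left out. The calculation sets the eight products against their reactants, in rising order of the reaction energy in electronic energy between the reactant and the product, each at its lowest located minimum at ωB97M-V/def2-TZVP//B3LYP-D3(BJ)/def2-SVP in the gas phase: the difluoromethyl member, -35.9 kcal/mol; the 1,3-dioxolan-2-yl member, -29.5 kcal/mol; the cyanomethyl member, -27.6 kcal/mol, and the dimethoxymethyl member, -27.5 kcal/mol, about the same; the methyl member, -25.5 kcal/mol, and the isopropyl member, -25.1 kcal/mol, about the same; the tert-butyl member, -22.4 kcal/mol, and the cyclobutyl member, -22.3 kcal/mol, about the same.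

Does the barrier move with those values? Across the series the barrier in electronic energy above the reactant at its lowest located minimum at ωB97M-V/def2-TZVP//B3LYP-D3(BJ)/def2-SVP in the gas phase goes up as the reaction energy in electronic energy between the reactant and the product, each at its lowest located minimum at ωB97M-V/def2-TZVP//B3LYP-D3(BJ)/def2-SVP in the gas phase goes up. A line through the 8 members gives the barrier in electronic energy above the reactant at its lowest located minimum at ωB97M-V/def2-TZVP//B3LYP-D3(BJ)/def2-SVP in the gas phase a slope of 0.7 kcal/mol per kcal/mol against the reaction energy in electronic energy between the reactant and the product, each at its lowest located minimum at ωB97M-V/def2-TZVP//B3LYP-D3(BJ)/def2-SVP in the gas phase, with r squared 0.97 and a scatter of 0.5 kcal/mol.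

A line like this can be put to a test: take one member away, draw the line through the others, and ask it to place the missing one. Here the member taken away is the difluoromethyl one, and a line against the reaction energy in electronic energy between the reactant and the product, each at its lowest located minimum at ωB97M-V/def2-TZVP//B3LYP-D3(BJ)/def2-SVP in the gas phase that was fitted without the difluoromethyl member puts the barrier in electronic energy above the reactant at its lowest located minimum at ωB97M-V/def2-TZVP//B3LYP-D3(BJ)/def2-SVP in the gas phase of that member at 9.3 kcal/mol, which came out 0.4 kcal/mol too high.

Now for the barriers themselves, member by member. On one side, the lowest barrier in electronic energy above the reactant at its lowest located minimum at ωB97M-V/def2-TZVP//B3LYP-D3(BJ)/def2-SVP in the gas phase in the series is 8.8 kcal/mol, for the difluoromethyl member. On the other, the highest barriers in electronic energy above the reactant at its lowest located minimum at ωB97M-V/def2-TZVP//B3LYP-D3(BJ)/def2-SVP in the gas phase in the series are about the same: 18.6 kcal/mol for the tert-butyl member and 18.3 kcal/mol for the cyclobutyl member. Of the remaining members, the barrier in electronic energy above the reactant at its lowest located minimum at ωB97M-V/def2-TZVP//B3LYP-D3(BJ)/def2-SVP in the gas phase for the dimethoxymethyl member, 14.2 kcal/mol, and that for the methyl member, 15.1 kcal/mol, are about the same. Next, the barrier in electronic energy above the reactant at its lowest located minimum at ωB97M-V/def2-TZVP//B3LYP-D3(BJ)/def2-SVP in the gas phase for the isopropyl member, 16.8 kcal/mol, is higher than that for the 1,3-dioxolan-2-yl member, 13.9 kcal/mol. The cyanomethyl group gives a barrier of 15.2 kcal/mol in electronic energy above the reactant at its lowest located minimum at ωB97M-V/def2-TZVP//B3LYP-D3(BJ)/def2-SVP in the gas phase for the cyanomethyl member.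

Does the reaction energy go along with the barrier, pair by pair?

Among the eight members, in every pair that differs in both, the lower barrier in electronic energy above the reactant at its lowest located minimum at ωB97M-V/def2-TZVP//B3LYP-D3(BJ)/def2-SVP in the gas phase goes with the lower reaction energy between the reactant and the product, each at its lowest located minimum; in one further pair the barrier differs though the reaction energy does not.

Now look inside the step, at the two bonds drawn as changing. By bond order is meant the Wiberg bond order in the IAO basis, by charge the IAO charge, at B3LYP-D3(BJ)/def2-SVP. How far has C1-B7 come by the saddle point in each member? Take the groups whose carbon on N9 bears fluorine or oxygen: C1-B7 has made 26% of its change in bond order at the transition state of the difluoromethyl member; C1-B7 has made 31% of its change in bond order at the transition state of the dimethoxymethyl member; C1-B7 has made 37% of its change in bond order at the transition state of the 1,3-dioxolan-2-yl member. Turning to the cyano group and the methyl group, C1-B7 has made 31% of its change in bond order at the transition state of the cyanomethyl member, and C1-B7 has made 37% of its change in bond order at the transition state of the methyl member. With further carbons on that same carbon, C1-B7 has made 43% of its change in bond order at the transition state of the isopropyl member; C1-B7 has made 40% of its change in bond order at the transition state of the cyclobutyl member; C1-B7 has made 44% of its change in bond order at the transition state of the tert-butyl member.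

Where do two of these transition states stand on the path? The transition state of the difluoromethyl member is early, and the transition state of the tert-butyl member is central.

Does the share of its change that C1-B7 has made go along with the barrier?

Among the eight members, in fifteen of the sixteen pairs that differ in both, the lower barrier in electronic energy above the reactant at its lowest located minimum at ωB97M-V/def2-TZVP//B3LYP-D3(BJ)/def2-SVP in the gas phase goes with the smaller share of its change in bond order that C1-B7 has made at the transition state, in the other one with the larger; in seven further pairs the barrier differs though that share does not.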